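In `O=c1o[cH:8][c:9](C(F)(F)F)[cH:7][cH:1]1.C[C:2]#[C:6]Br>>C[C:2]1=[C:6](Br)[C@@H:1]2C(=O)O[C@H:8]1[C:9](C(F)(F)F)=[CH:7]2`, the bonds that have to be made are C1-C6 and C8-C2, and none of the bonds drawn on the left is severed. As drawn, from left to right, this step is a Diels-Alder reaction of a 2-pyrone with an alkyne.

The pyrone `O=c1[cH:1][cH:7][c:9](C(F)(F)F)[cH:8]o1` is a six-membered ring of five carbon atoms and one oxygen atom, with a carbonyl group on the carbon next to the ring oxygen. The other four ring carbons run from that carbonyl carbon round to the ring oxygen in the sequence C1, C7, C9, C8. C1, C7 and C8 each bear one hydrogen, and C9 bears the trifluoromethyl group. The alkyne `C[C:2]#[C:6]Br` has a methyl group on C2 and a bromine atom on C6, and C2 and C6 are joined by the triple bond. Its two ends differ, and the drawing pairs them in one way: C6, with its bromine, is joined to C1, and C2, with its methyl group, is joined to C8.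

Read with double bonds at C1-C7 and C9-C8, the pyrone changes in three places: C1-C7 drops to a single bond, C9-C8 drops to a single bond, and C7-C9 rises to a double bond. In the alkyne, C6-C2 drops to a double bond.

The product `C[C:2]1=[C:6](Br)[C@H:1]2[CH:7]=[C:9](C(F)(F)F)[C@@H:8]1OC2=O` holds a new ring through C1, C6, C2, C8, C9 and C7, and the carbonyl carbon and ring oxygen now span C1 and C8 as a bridge. C1 and C8 are saturated bridgehead carbons, each with its hydrogen. The bromine on C6 and the methyl group on C2 now stand on a double bond.

Electronic energies in the gas phase, barriers from the separated molecules; both levels on geometries from B3LYP-D3(BJ)/def2-SVP. -10.7 kcal/mol: by so much this step's barrier moves from B3LYP/def2-SVP, 29.6 kcal/mol, to B3LYP-D3(BJ)/def2-SVP, 18.9 kcal/mol. The class's own record, 163 steps computed alike: a median move of -9.9 kcal/mol, eight of ten from -11.0 kcal/mol to -8.7 kcal/mol: this step lies inside that span. Add the class's median to a barrier at B3LYP/def2-SVP: in eight of ten or more of these steps the sum lay within 1.2 kcal/mol of the barrier at B3LYP-D3(BJ)/def2-SVP; on a next step of the class allow for as much. For this step too the sum came within the allowance: 19.7 kcal/mol, 0.8 kcal/mol from its barrier at B3LYP-D3(BJ)/def2-SVP; taken as it is, the barrier at B3LYP/def2-SVP misses that at B3LYP-D3(BJ)/def2-SVP by 10.7 kcal/mol; this step is one of the 163 steps counted.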